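In `COC(=O)CC[CH:6]=[O+:4][BH3-:8]>>COC(=O)CC[CH2:6][O:4][BH2:8]`, the formyl carbon C6 carries one hydrogen and a chain of two methylene groups that ends in a methyl ester group. The oxygen on C6, O4, bears a formal positive charge and a single bond to B8. B8 bears three hydrogens, H8 among them, and a formal negative charge. This reactant is the adduct of borane with an aldehyde, joined through B8 and O4, and the ester group stands at the other end of the chain from C6. In one step, the B8-H8 bond breaks, the H8-C6 bond forms and C6-O4 drops to a single bond. The product carries no formal charges: C6 now bears two hydrogens, the former H8 among them, O4 joins C6 to B8 through two single bonds, and B8 now bears two hydrogens. We have computed 44 reactions of this reaction's class ourselves and counted them into a card (the numbers of one class's reactions, counted together); as drawn, each of them is a hydride shift from boron to carbon in the Lewis adduct of a borane and a carbonyl compound; all of them start from the adduct of an aldehyde whose formyl group stands on a CH2 group, and borane or dimethylborane, and have their barrier counted from that adduct, not from the free reactants. Energies are electronic energies at ωB97M-V/def2-TZVP//B3LYP-D3(BJ)/def2-SVP in the gas phase; a barrier counts from the minimum at the reactant end of the path. From 9.7 kcal/mol to 14.0 kcal/mol run the middle eight tenths of the card's barriers; the median of all is 12.6 kcal/mol. Estimating each member by the median of all the others gives a mean absolute error of 1.6 kcal/mol, and 73% of the members come out within two kcal/mol. The other members' median gives this reaction 12.5 kcal/mol. Computed for this reaction itself, the barrier is 15.1 kcal/mol. The range of eight in ten of the card's barriers has this one over its upper end. The estimate stands 2.6 kcal/mol too low, which is larger than the 1.6 kcal/mol that the card errs by on the mean. At the saddle point, H8-C6 spans 1.92 Å to 2.12 Å over the card's middle eight tenths, is estimated at 2.03 Å and calculated at 2.06 Å; B8-H8 spans 1.24 Å to 1.26 Å over the card's middle eight tenths, is estimated at 1.25 Å and calculated at 1.24 Å.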